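What has to be known at the reactant end of the path? To begin with, which atoms stand where. The step as drawn is `CC(C)=[C:4]([NH2+:6]c1ccc(C#N)cc1)[O-:1].[OH2:2]>>CC(C)=[C:4]([NH:6]c1ccc(C#N)cc1)[OH:1].[OH2:2]`. The step drawn here, read from left to right, is a proton transfer step of an addition of a nitrogen nucleophile to a heterocumulene (the proton moves in the zwitterion over one relay molecule).

Start on the left and read the drawing. C4 carries O1, which bears a negative formal charge, and N6, which bears a positive one. N6 holds H6 and a ring with a cyano group, and C4 is double-bonded to a carbon with two methyl groups. The second partner is a water molecule, with O2 joined to H2. On the right both formal charges are gone: O1 holds the former H2, N6 has lost H6, and O2 holds the former H6. In this step, two bonds form, H6-O2 and O1-H2, and two break, H6-N6 and O2-H2. The water on the right has therefore exchanged a hydrogen with the molecule beside it.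

A drawing of the two ends leaves a good deal open, and a careful reader lists it. Is there a stopping place between the two ends? Where along the path does the transition state lie, and how high is it? Do the bonds change together or one after the other? And what does the step amount to in energy? None of this can be read off the structures, so each question has to wait for its number, and each number needs its convention. Unless something else is named, an energy here is an electronic energy at B3LYP-D3(BJ)/ma-def2-SVP (with p functions on hydrogen) in a conductor-like polarizable continuum model of water, and a barrier is counted from the complex of the two partners; the geometries were optimised in that medium too. By bond order is meant the Wiberg bond order in the IAO basis.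

The atoms to watch are H6 and H2: each has a bond to lose and a bond to gain. So the distances from these two hydrogens to their neighbours are what must be known at the reactant end. In the calculation, at 4% of the stretch of the path in which the bonds change the electronic energy at B3LYP-D3(BJ)/ma-def2-SVP (with p functions on hydrogen) in a conductor-like polarizable continuum model of water is 0.8 kcal/mol above the complex of the two partners, with H6-O2 at 1.66 Å (bond order 0.14), O1-H2 at 1.57 Å (0.18), H6-N6 at 1.06 Å (0.73), O2-H2 at 1.01 Å (0.69).

Now the stopping place. Does an intermediate stand somewhere between the two ends? The path runs in one stage. That leaves one saddle point to locate, and its place on the stretch comes next. The transition state lies at 36% of the stretch of the path in which the bonds change.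

A place is one thing and a height another, and the height has to be asked for separately. How high is that saddle point? The calculation finds a barrier of 5.0 kcal/mol in electronic energy above the complex of the two partners at B3LYP-D3(BJ)/ma-def2-SVP (with p functions on hydrogen) in a conductor-like polarizable continuum model of water, and next to it stands a barrier of 5.9 kcal/mol in electronic energy above the complex of the two partners at ωB97M-V/def2-TZVP//B3LYP-D3(BJ)/ma-def2-SVP (with p functions on hydrogen) in a conductor-like polarizable continuum model of water.

What do the two moving hydrogens and their neighbours look like up there? The four distances and bond orders have to be read at that very point. Here, at 36% of the stretch of the path in which the bonds change the electronic energy at B3LYP-D3(BJ)/ma-def2-SVP (with p functions on hydrogen) in a conductor-like polarizable continuum model of water is 5.0 kcal/mol above the complex of the two partners, with H6-O2 at 1.35 Å (bond order 0.33), O1-H2 at 1.23 Å (0.42), H6-N6 at 1.18 Å (0.55), O2-H2 at 1.20 Å (0.46). How far have the bond changes come, judged as a whole? Judged by how far the bond changes have come, the transition state is early.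

Two comparisons can still be asked for at the saddle point. How do the two bonds at H6 stand against each other? At the transition state, H6-O2 and H6-N6 are about equally far along. And the two bonds that break? At the transition state, H6-N6 is less advanced than O2-H2.

That is one point only, and the question of order concerns the whole stretch. What happens at H2 along the path? Along the path O1-H2 and O2-H2 change together. And what of the two bonds at H6? H6-O2 reaches half of its change at 44% of the stretch of the path in which the bonds change, and H6-N6 reaches half of its change at 45% of that stretch.

One more look is needed on the far side of the saddle point, at the same four bonds and at the energy there.

At 76% of the stretch of the path in which the bonds change the electronic energy at B3LYP-D3(BJ)/ma-def2-SVP (with p functions on hydrogen) in a conductor-like polarizable continuum model of water is 11.7 kcal/mol below the complex of the two partners, with H6-O2 at 0.99 Å (bond order 0.75), O1-H2 at 0.99 Å (0.70), H6-N6 at 1.76 Å (0.12), O2-H2 at 1.60 Å (0.16). At 76% of that stretch the path is not yet at its end: the energy there lies 5.3 kcal/mol above the minimum at the product end of the path. The calculation then gives a -17.0 kcal/mol reaction energy in electronic energy between the minima at the two ends of the path at B3LYP-D3(BJ)/ma-def2-SVP (with p functions on hydrogen) in a conductor-like polarizable continuum model of water.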